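`c1ccc(C/[CH:9]=[CH:1]/[CH2:6][O:5][CH:2]=[CH2:4])cc1>>c1ccc(C[C@H:9]([CH2:4][CH:2]=[O:5])[CH:1]=[CH2:6])cc1`

`N#CC/[CH:9]=[CH:1]/[CH2:6][O:5][CH:2]=[CH2:4]>>N#CC[C@@H:9]([CH2:4][CH:2]=[O:5])[CH:1]=[CH2:6]`

As drawn, from left to right, either reaction is a Claisen-type [3,3]-sigmatropic rearrangement of an allyl vinyl or allyl aryl ether, sulfide or amine.

The reacting skeleton is the same in the benzyl member and the cyanomethyl member. Each starting molecule is an ether. On one side of O5 stands a vinyl unit, in which C2 is double-bonded to the terminal methylene carbon C4. On the other side stands an allyl unit, in which the methylene carbon C6 is joined to C1, and C1 is double-bonded to C9. In both members, C4-C9 forms and O5-C6 breaks. In the same step, C2-O5 and C6-C1 each rise to a double bond, while C4-C2 and C1-C9 each drop to a single bond. The one change between the members lies on C9. The benzyl member carries there a benzyl group, a methylene carrying a phenyl ring; the cyanomethyl member carries a cyanomethyl group, a methylene carrying a cyano group. The varied group therefore sits directly on an atom that gains a bond, and its own atoms are not among those whose bonds are drawn as changing. Each product is an aldehyde, with C2 as the carbonyl carbon and O5 as its oxygen. C4 links C2 to the stereocentre C9, which bears the varied group and a vinyl unit made of C1 and C6.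

Gaps of 1.0 kcal/mol or less are left uncalled; the energies in both media rest on the geometries optimised in the gas phase; for either member a barrier is the height above the reactant at its lowest located minimum; every barrier below is an electronic energy at B3LYP-D3(BJ)/def2-SVP.

In the gas phase, the benzyl member has a barrier of 27.8 kcal/mol and the cyanomethyl member one of 29.4 kcal/mol: the two lie 1.6 kcal/mol apart, and the benzyl member has the lower barrier.

The benzyl member's barrier stands at 26.2 kcal/mol and the cyanomethyl member's at 27.9 kcal/mol in a conductor-like polarizable continuum model of acetonitrile; between the two lies a gap of 1.7 kcal/mol, the benzyl member being the lower.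

The benzyl member's barrier moves by -1.6 kcal/mol from the gas phase to the conductor-like model of acetonitrile, the cyanomethyl member's by -1.5 kcal/mol; the gap between the two, counted as the cyanomethyl member's barrier less the benzyl member's, changes from +1.6 kcal/mol to +1.7 kcal/mol, by 0.1 kcal/mol.

Over 1,479 counted pairs, made of 1,517 reactions of this class, a barrier's move has a median size of 1.3 kcal/mol, a gap's move one of 0.4 kcal/mol, and eight of ten gaps move by no more than 1.0 kcal/mol; of the 855 pairs whose gap is called in the gas phase, the order in the conductor-like model of acetonitrile is the same in 730, the reverse in 1 and too close to call in 124; this pair is among those counted.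

For a further pair of this class, the gap in the gas phase carries over to the conductor-like model of acetonitrile as it is, within 1.0 kcal/mol in eight cases of ten; a barrier by itself moves by 1.3 kcal/mol in the median, at least twice as far as a gap (0.4 kcal/mol); how true the continuum model is lies outside these numbers.

With 0.1 kcal/mol, the move of this pair's gap lies within the allowance of 1.0 kcal/mol; and the order stands: the lower barrier is the benzyl member's in the gas phase and in the conductor-like model of acetonitrile.

How often such an estimate holds was counted on some computed cases of the class; for further cases it may hold less often.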